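Which bonds change in the step `CC(C)[C:5]1=[CH:10][CH2:1][CH2:12][CH:11]=[C:4]1C.Cl[C:13]#[CH:7]>>CC(C)[c:5]1[c:4](C)[cH:11][cH:12][cH:1][cH:10]1.Cl[CH:13]=[CH2:7]`, how far has each come at the transition state, and how high is its barrier?

Two bonds have to form, H12-C7 and H1-C13, and two have to break, H12-C12 and C1-H1. The step drawn here, read from left to right, is a transfer of two hydrogens from a cyclohexadiene to an alkyne, drawn as one step. Partner A is `C[C:4]1=[CH:11][CH2:12][CH2:1][CH:10]=[C:5]1C(C)C`, which bears C1, C4, C5, H12, H1, C10, C11 and C12, and partner B is `[CH:7]#[C:13]Cl`, which bears C7 and C13.

Partner A is a ring of six carbons. H12 sits on C12 and H1 on C1, and these two ring carbons are bonded to each other. The ring double bonds are C10-C5 and C4-C11. The isopropyl group stands on C5 and the methyl group on C4, so both groups sit on the carbons of the ring that carry no hydrogen. In partner B, the chlorine stands on C13 and a hydrogen on C7. H1 has to reach the chlorine-bearing carbon, and H12 has to reach the other end of the triple bond, which ends as a double bond.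

Do the two hydrogens travel in one stage, or does the path stop at an intermediate? The path has a single stage. How far apart are the moving hydrogens from their old and new carbons at the saddle point? The optimised structure has lengths of 1.59 Å for H12-C7 and 1.51 Å for H1-C13 and 1.23 Å for H12-C12 and 1.24 Å for C1-H1 at the transition state. The bonds that break start from an H12-C12 distance of 1.11 Å at the reactant end of the path and a C1-H1 distance of 1.10 Å. The bonds that form end at an H12-C7 distance of 1.09 Å at the product end of the path and an H1-C13 distance of 1.09 Å.

How far has each bond come? The bond orders are of Wiberg's kind, in the IAO basis and the charges are IAO charges, at B3LYP-D3(BJ)/def2-SVP. Along the path C1-H1 and H12-C12 change together. On the ring side, the bond order of H12-C12 at the transition state, 0.65, and that of C1-H1, 0.63, are about the same. On the side of partner B, the bond order of H12-C7 at the transition state, 0.26, and that of H1-C13, 0.29, are about the same. The carbon skeleton at this point shows a bond order of 2.41 for C7-C13 at the transition state, alongside a bond order of 1.70 for C10-C5 and a bond order of 1.70 for C4-C11. Where on the path does this structure lie? The four forming and breaking bonds have made 31% of their change in bond order on average, and the saddle point is early.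

Which partner gives electrons? Partner A has given up 0.16 e of charge at the transition state, and partner B has taken up 0.16 e of charge at the transition state.

Now the energies. The setting, unless another is named: free energy (low modes after Grimme, 1 atm), ωB97M-V/def2-TZVP//B3LYP-D3(BJ)/def2-SVP, the gas phase, with a barrier measured from the complex of the two partners. What does it cost to bend each partner into its shape at the saddle point? The electronic distortion energy of partner B at B3LYP-D3(BJ)/def2-SVP in the gas phase, 15.2 kcal/mol, is smaller than that of partner A, 21.0 kcal/mol. Against that cost stands an electronic interaction energy of -14.0 kcal/mol between the two distorted partners at the transition state at B3LYP-D3(BJ)/def2-SVP in the gas phase.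

How high is the barrier? The calculation gives a barrier of 34.5 kcal/mol in free energy (low modes after Grimme, 1 atm) above the complex of the two partners at ωB97M-V/def2-TZVP//B3LYP-D3(BJ)/def2-SVP in the gas phase. And where does the step end? The computed path finishes with a -58.0 kcal/mol reaction energy in free energy (low modes after Grimme, 1 atm) between the minima at the two ends of the path at ωB97M-V/def2-TZVP//B3LYP-D3(BJ)/def2-SVP in the gas phase.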